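B: How hard is it to close the new ring in `C([CH:9]=[CH2:5])Oc1[c:3]c(cc(O)c1O[C@@H]1O[C@@H]([C@@H](O)[C@H](O)[C@H]1O)COC(=O)c1cc(O)c(O)c(O)c1)O>>Oc1c(O)c(cc(C(=O)OC[C@@H]2[C@@H](O)[C@@H]([C@H]([C@@H](O2)Oc2c(cc(O)[c:3]3c2OC[CH:9][CH2:5]3)O)O)O)c1)O`?

A: Read the left side. C3 is a ring carbon with an open valence, and its two ring neighbours carry a hydroxyl group and the allyl ether oxygen. The ring carbon beyond the ether carbon carries the oxygen of a sugar, and that sugar bears an ester group.

B: Which bonds change?

A: C5, the methylene end of the allyl group, forms a new bond to C3. C5-C9 becomes a single bond, and C9 is the radical centre in the product. The new ring holds C3, C5, C9, the methylene carbon on the ether oxygen, that oxygen, and the ring carbon bearing it. The drawing shows an attack of an aryl radical on an allyl group that makes a six-membered ring.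

B: What does the transition state look like? How far apart are C5 and C3 there, and how long is C5-C9?

A: The computed structure has C5-C3 of length 2.37 Å in the transition state, beside C5-C9 at 1.34 Å at the saddle.

B: And C5-C9 on the two sides?

A: Those are C5-C9 measuring 1.32 Å at the path's start and C5-C9 measuring 1.49 Å at the path's end. The product has C5-C3 measuring 1.51 Å at the path's product end.

B: How high is the climb, then?

A: For the energies, values are gas-phase free energy (low modes treated after Grimme, at 298 K and 1 atm), measured from the reactant-side minimum. OrbMol v2 (a neural network potential) supplied both energies and geometries. The computation gives a 5.0 kcal/mol barrier. One initial conformer stands behind the barrier.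

B: And where does the step finish?

A: It comes with a -40.6 kcal/mol reaction energy between the minima at either end. The potential stands in for ωB97M-V with def2-TZVPD.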